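Here is the step on the board: `C[C:3](=[CH2:2])[CH-:9][N+:4](C1CCC1)=[CH2:8]>>C[C:3]1=[CH:9][N:4](C2CCC2)[CH2:8][CH2:2]1`. Let us read it atom by atom. C3 carries a methyl group and a double bond to the methylene end C2. C3 is also joined to C9, a carbon with one hydrogen and a formal negative charge. C9 is bonded to N4, which holds a formal positive charge. N4 carries the cyclobutyl group and a double bond to the other methylene end, C8. The chain C2, C3, C9, N4, C8 has five atoms, with a methylene carbon at each end.

Now we compare the two sides. C8-C2 forms. C9-C3 rises to a double bond. N4-C8 drops to a single bond, and C3-C2 drops to a single bond. The product holds a five-membered ring, and the methyl group and the cyclobutyl group are both still on it. The step drawn here, read from left to right, is a 1,5-electrocyclisation of a C-vinyl azomethine ylide.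

How high is the saddle point on the way to that ring? And when one of us says "the barrier", which number do we mean? We need to fix our convention before we write anything up. Unless something else is named, an energy here is an electronic energy at ωB97M-V/def2-TZVP on geometries from B3LYP-D3(BJ)/def2-SVP in the gas phase, and a barrier is counted from the reactant at its lowest located minimum.

We begin with the bare quantity, and the calculation gives a barrier of 10.1 kcal/mol at ωB97M-V/def2-TZVP//B3LYP-D3(BJ)/def2-SVP in the gas phase, in electronic energy, above the reactant at its lowest located minimum. What happens as we go from one kind of energy to the next? Zero-point energy is the vibrational energy that a molecule keeps even at absolute zero. With that term included, we write a barrier of 9.8 kcal/mol at ωB97M-V/def2-TZVP//B3LYP-D3(BJ)/def2-SVP in the gas phase, in electronic energy with zero-point energy, above the reactant at its lowest located minimum. Our next entry is a barrier of 9.2 kcal/mol at ωB97M-V/def2-TZVP//B3LYP-D3(BJ)/def2-SVP in the gas phase, in enthalpy, above the reactant at its lowest located minimum. Moving on to free energy, the computed saddle point carries a barrier of 10.4 kcal/mol at ωB97M-V/def2-TZVP//B3LYP-D3(BJ)/def2-SVP in the gas phase, in free energy (harmonic, 1 atm), above the reactant at its lowest located minimum.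

What about the treatment of the low modes? Here our entry becomes a barrier of 10.2 kcal/mol at ωB97M-V/def2-TZVP//B3LYP-D3(BJ)/def2-SVP in the gas phase, in free energy (low modes after Grimme, 1 atm), above the reactant at its lowest located minimum. And what does the standard state do to these two free energies? For the harmonic treatment we note a barrier of 10.4 kcal/mol at ωB97M-V/def2-TZVP//B3LYP-D3(BJ)/def2-SVP in the gas phase, in free energy (harmonic, 1 M), above the reactant at its lowest located minimum. For the low modes we note a barrier of 10.2 kcal/mol at ωB97M-V/def2-TZVP//B3LYP-D3(BJ)/def2-SVP in the gas phase, in free energy (low modes after Grimme, 1 M), above the reactant at its lowest located minimum.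

Where does the step lead, once the ring is closed? The ring closure has a -45.3 kcal/mol reaction energy at ωB97M-V/def2-TZVP//B3LYP-D3(BJ)/def2-SVP in the gas phase, in electronic energy, between the minima at the two ends of the path. The same step has a -39.5 kcal/mol reaction energy at B3LYP-D3(BJ)/def2-SVP in the gas phase, in electronic energy, between the minima at the two ends of the path.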